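The groups on the reacting atoms can be read from the reaction as drawn, `C[C@@H:3]1[O:4][CH:8]=[C:9]1C(F)F>>C/[CH:3]=[C:9](\C(F)F)[CH:8]=[O:4]`. As drawn, from left to right, this step is a four-electron ring opening of a 2H-oxete. The reactant holds a four-membered ring of one oxygen and three carbons, which runs C3, O4, C8, C9 and back to C3, with a double bond between C8 and C9 and single bonds elsewhere in the ring. C3 is the saturated ring carbon: it carries a methyl group and a hydrogen atom, and it is bonded to O4 and C9. O4 links C3 to the alkene carbon C8, whose one substituent outside the ring is a hydrogen atom. C9, the other alkene carbon, carries the difluoromethyl group and is bonded to C3, which places the methyl and difluoromethyl groups on neighbouring ring atoms. Four bonds change, all of them within the ring. O4-C3 breaks. O4-C8 rises to a double bond, C9-C3 rises to a double bond, and C8-C9 drops to a single bond. The product is an open-chain aldehyde: C8 now bears the aldehyde hydrogen and the carbonyl oxygen O4, and a new alkene joins C3, with its methyl group and hydrogen atom, to C9, with its difluoromethyl group and the aldehyde carbon C8. C3 is a stereocentre in the reactant and an alkene carbon in the product, where the methyl and difluoromethyl groups stand cis across C9-C3 as drawn. Gas phase, electronic energies, barriers from the reactant at its lowest located minimum; the geometries come from B3LYP-D3(BJ)/def2-SVP. +3.1 kcal/mol: by so much this step's barrier moves from B3LYP-D3(BJ)/def2-SVP, 22.1 kcal/mol, to ωB97M-V/def2-TZVP, 25.2 kcal/mol. Eight of ten of the 206 steps of its class computed alike show a move between +2.5 kcal/mol and +4.7 kcal/mol, with a median of +3.3 kcal/mol: this step lies inside that span. A next step of this class computed alike: its barrier at B3LYP-D3(BJ)/def2-SVP plus the class's median, give or take 1.4 kcal/mol, is what to expect at ωB97M-V/def2-TZVP: it held in eight of ten or more of these steps. For this step the sum is 25.4 kcal/mol and the barrier at ωB97M-V/def2-TZVP 25.2 kcal/mol: 0.2 kcal/mol apart, within the allowance.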